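In `FC(F)(F)c1ccc([S@@:1]([CH2:7][CH3:4])=[O:5])cc1>>[CH2:4]=[CH2:7].FC(F)(F)c1ccc([S:1][OH:5])cc1`, H4-O5 forms. H4-C4 breaks, and C7-S1 breaks. The step drawn here, read from left to right, is a sulfoxide syn elimination. The reactant `[CH3:4][CH2:7][S@@:1](=[O:5])c1ccc(C(F)(F)F)cc1` is an aryl ethyl sulfoxide: S1 carries O5 through a drawn double bond, the ethyl group through its methylene carbon C7, and a benzene ring with a trifluoromethyl group para to sulfur. S1 is drawn as a stereocentre, and no atom carries a formal charge on either side of the reaction. C4 is the methyl carbon of the ethyl group, and H4 is one of its three hydrogens. H4 passes from C4 to O5. C7 leaves S1, and C4-C7 rises to a double bond, which gives ethene, `[CH2:4]=[CH2:7]`. The other product, `[OH:5][S:1]c1ccc(C(F)(F)F)cc1`, is a sulfenic acid: O5 is singly bonded to S1 and bears the former H4, while S1 has two neighbours and no stereo mark. All barriers rest on electronic energies from B3LYP-D3(BJ)/def2-SVP; nothing was optimised in a solvent model: the gas-phase geometries are kept, and the energy in such a model is computed on them as they are; every barrier is taken from the reactant at its lowest located minimum. This step's barrier stands at 23.3 kcal/mol in the gas phase and at 25.9 kcal/mol in a conductor-like polarizable continuum model of acetonitrile: a change of +2.6 kcal/mol. With 106 steps of this class counted, the barrier shifts by a median of +2.0 kcal/mol, in eight of ten steps by +0.8 kcal/mol to +3.0 kcal/mol; this step belongs to those counted and lies within that span. When a further step of the class is taken up, the barrier in the gas phase plus 2.0 kcal/mol serves as the estimate of the one in the conductor-like model of acetonitrile; that estimate has a margin of 1.2 kcal/mol, the span's greatest distance from the median; the margin tells how well the one medium's barrier can stand in for the other's, nothing on the continuum model's accuracy; with 1.2 kcal/mol of margin on 2.0 kcal/mol, eight cases of ten share the sign of the shift, while its size runs from +0.8 kcal/mol to +3.0 kcal/mol. Taking this step as the case, 23.3 kcal/mol plus 2.0 kcal/mol is 25.3 kcal/mol, beside 25.9 kcal/mol computed in the conductor-like model of acetonitrile; the gap, 0.6 kcal/mol, lies inside the margin; without the 2.0 kcal/mol of the rule the gap is 2.6 kcal/mol. B3LYP-D3(BJ)/def2-SVP puts this step's gas-phase barrier too low: on the same geometries ωB97M-V/def2-TZVP gives 35.4 kcal/mol.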